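Let's read this step straight from the drawing: `O=[N+]([O-])c1ccc([C@H:3]([CH:7]=[CH2:4])[O:5][C:1](C(Cl)(Cl)Cl)=[NH:9])cc1>>O=[N+]([O-])c1ccc(/[CH:3]=[CH:7]\[CH2:4][NH:9][C:1](C(Cl)(Cl)Cl)=[O:5])cc1`. What sits on the reacting atoms? Start with C3 in the left-hand molecule. It carries one hydrogen, the oxygen O5, a vinyl group made of C7 and C4, and a phenyl ring with a nitro group para to C3. As drawn, C3 is a stereocentre, with its configuration specified. Next to it, C7 carries one hydrogen, and C4 is a methylene end with two hydrogens. Now go along the chain from O5 to C1. What does C1 bear? It bears a trichloromethyl group, and it is joined to O5 by a single bond and to N9 by a double bond. N9 carries one hydrogen.

The step drawn here, read from left to right, is a [3,3]-sigmatropic rearrangement of an allylic imidate to an amide (the Overman type).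

So what has to change as you go from left to right? Two sigma bonds are involved. N9-C4 forms, and O5-C3 breaks. That moves the nitrogen onto the methylene end and takes the oxygen off the carbon that bears the aryl group. The remaining bonds among these atoms then have to rearrange. C1-O5 rises to a double bond, and N9-C1 drops to a single bond, which turns the imidate unit into an amide unit. In the allyl part, C3-C7 rises to a double bond, and C7-C4 drops to a single bond.

What do you see in the right-hand molecule? C3 now carries one hydrogen and the aryl group, and it is an alkene carbon, so the stereocentre of the left-hand molecule is gone. The aryl group and C4 are drawn cis across the new double bond. C4 is a methylene group between C7 and N9. N9 still has its one hydrogen, and C1 still has its trichloromethyl group.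

Which atoms take part? There are six: C1, O5, C3, C7, C4 and N9. At the saddle point they form a ring, and it is a chair: they lie roughly as in the chair form of cyclohexane.

Counted from the minimum at the reactant end of the path, the energies are electronic, at B3LYP-D3(BJ)/def2-SVP in the gas phase; how far a bond has come is measured by the share made of its change in Wiberg bond order from end to end of the path. 27.4 kcal/mol is the barrier, -23.0 kcal/mol the reaction energy. The saddle point has N9-C4 at 2.31 Å (bond order 0.23) and O5-C3 at 2.00 Å (bond order 0.36). On the mean the two forming and breaking bonds have come 42% of their way at the saddle point; the 221 steps of its class computed alike show a median of 44%, eight of ten between 41% and 47%: this step lies at the lower edge of that span, within a point of its end. Halved at the median of their reaction energies, -20.4 kcal/mol, these steps show a median of 43% at the saddle points of the more downhill half and of 46% in the other half: 3 points apart, the more downhill half the less far along, but step by step the tie is weak (a correlation of +0.46 between reaction energy and progress; under +0.50): in this class the two halves do not part clearly; this step is of the more downhill half. Three classes computed alike, in the order of their median reaction energies, each with that median and with the median of how far the bonds have come at its saddle points: a 1,3-dipolar cycloaddition of an azimine to an alkyne, 417 steps: -50.3 kcal/mol, 30%; this step's class, 221 steps: -20.4 kcal/mol, 44%; a 1,3-shift of a silyl group from carbon to oxygen, 171 steps: -7.8 kcal/mol, 54%. Of every 100 steps of this step's class 0 have the bond in N9-C4's place further along at the saddle point, 94 the one in O5-C3's place, and in 6 the two are level or no call can be made; in this step O5-C3 is the further along. In this step's class the bonds have come within 3 points of the class's median in eight of ten or more of the steps: so much to allow for on a next step of the class. On the same geometries the more reliable ωB97M-V/def2-TZVP gives this step a barrier of 35.1 kcal/mol and a reaction energy of -18.9 kcal/mol. At ωB97M-V/def2-TZVP the median reaction energy for this step's class would be about -17 kcal/mol in place of -20.4 kcal/mol.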